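Bonds to make and break in `C/[N:3]=[CH:7]/[C:2](C1CCC1)=[CH:1]\[O:6][C:4](C)=O>>C[N:3](/[CH:7]=[C:2](/C1CCC1)[CH:1]=[O:6])[C:4](C)=O`: N3-C4 forms and O6-C4 breaks. As drawn, from left to right, this step is a 1,5-shift of an acyl group from oxygen to nitrogen. Walking through the reactant: it's an imine and an enol acetate in one molecule. N3 carries a methyl group and is double-bonded to C7, a carbon with one hydrogen. C7 is joined to C2, which carries the cyclobutyl group and is double-bonded to C1. C1 has one hydrogen and holds O6, the ester oxygen of the acetyl group. C4 is that group's carbonyl carbon, with its own methyl group and carbonyl oxygen. C4 passes from O6 to N3. N3-C7 drops to a single bond and C7-C2 rises to a double bond. C2-C1 drops to a single bond and C1-O6 rises to a double bond. The product is an amide: N3 has three carbon neighbours, namely the methyl carbon, C4 and C7. C1 and O6 make up an aldehyde group on C2, and C7 and C2 are the alkene carbons of an enamide. Every barrier here is an electronic energy at B3LYP-D3(BJ)/def2-SVP; the structures are the gas-phase ones throughout, and a solvent model is laid on them in single-point calculations; each barrier stands above the reactant at its lowest located minimum. This step's barrier stands at 14.3 kcal/mol in the gas phase and at 12.8 kcal/mol in a conductor-like polarizable continuum model of toluene, a shift of -1.5 kcal/mol with the change of medium. Among the steps counted for the class, 155 in all, eight of ten shifts lie from -1.5 kcal/mol to -0.2 kcal/mol, around a median of -0.9 kcal/mol; this step, itself counted, lies at the lower edge of that span. For a further step that belongs to this class, its barrier in the gas phase less 0.9 kcal/mol stands for the one in the conductor-like model of toluene, the margin being 0.7 kcal/mol, the farthest that the span runs from its median; what the margin covers is the shift's spread among the counted steps, not a model's error; at 0.7 kcal/mol the margin is over half of the median's 0.9 kcal/mol: the rule says which way the barrier shifts rather than how far. On the present step 14.3 kcal/mol less 0.9 kcal/mol comes out at 13.4 kcal/mol, and the calculation in the conductor-like model of toluene has 12.8 kcal/mol; the gap, 0.6 kcal/mol, lies inside the margin; the barrier in the gas phase, left as it is, lies 1.5 kcal/mol from the value computed in the conductor-like model of toluene.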